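The five-membered ring of `CO[C:2]1=[CH:5][C@H:3](c2ccccc2)[S:6](=O)(=O)[CH2:9]1` holds one sulfur, S6, which carries two oxygens and is bonded to two carbons. One of them, C3, bears the phenyl group and a hydrogen, and is drawn with a defined configuration. The other, C9, is a methylene carbon with no substituent beyond its two hydrogens. The methoxy group stands on C2, the ring neighbour of C9, and C2 is drawn double-bonded to C5, the ring neighbour of C3. The two carbons that hold S6 therefore differ in what they carry, and the methoxy group sits one atom away from C9. Labelled in full, the step reads `CO[C:2]1=[CH:5][C@H:3](c2ccccc2)[S:6](=O)(=O)[CH2:9]1>>CO[C:2](/[CH:5]=[CH:3]/c1ccccc1)=[CH2:9].O=[S:6]=O`.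

Two bonds break, C3-S6 and C9-S6, and S6 leaves with both oxygens as `O=S=O`. Three carbon-carbon bonds change as drawn: C5-C2 drops to a single bond, C3-C5 rises to a double bond, and C2-C9 rises to a double bond. The organic product is the open-chain diene `[CH2:9]=[C:2](/[CH:5]=[CH:3]/c1ccccc1)OC`, with the methoxy group still on C2 and the phenyl group still on C3. As drawn, from left to right, this step is a cheletropic loss of sulfur dioxide from a 3-sulfolene to a diene.

Which of the two carbon-sulfur bonds has stretched further at the saddle point? That question stays open in this discussion, which concerns energy alone. How high does the saddle point lie, and how much does that figure differ from level to level on identical structures? The saddle point and the minima on both sides were optimised at B3LYP-D3(BJ)/def2-SVP. Unless something else is named, an energy here is an electronic energy at B3LYP-D3(BJ)/def2-SVP in the gas phase, and a barrier is counted from the reactant at its lowest located minimum.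

The optimised structures give a barrier of 17.0 kcal/mol in electronic energy above the reactant at its lowest located minimum at B3LYP-D3(BJ)/def2-SVP in the gas phase. For the two sides of the step, the calculation has a 4.4 kcal/mol reaction energy in electronic energy between the separate, relaxed molecules of the two sides at B3LYP-D3(BJ)/def2-SVP in the gas phase.

Every structure now stays as it stands. The saddle point now comes out with a barrier of 20.4 kcal/mol in electronic energy above the reactant at its lowest located minimum at B3LYP-D3(BJ)/def2-TZVP//B3LYP-D3(BJ)/def2-SVP in the gas phase. The two sides of the step show an 8.5 kcal/mol reaction energy in electronic energy between the separate, relaxed molecules of the two sides at B3LYP-D3(BJ)/def2-TZVP//B3LYP-D3(BJ)/def2-SVP in the gas phase. In electronic energy in the gas phase, the change from B3LYP-D3(BJ)/def2-SVP to B3LYP-D3(BJ)/def2-TZVP//B3LYP-D3(BJ)/def2-SVP raises the barrier, counted from the reactant at its lowest located minimum, by 3.4 kcal/mol.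

Those same structures serve once more. Here the saddle point has a barrier of 26.0 kcal/mol in electronic energy above the reactant at its lowest located minimum at M06-2X/6-31G(d)//B3LYP-D3(BJ)/def2-SVP in the gas phase. Across the step there is an 11.9 kcal/mol reaction energy in electronic energy between the separate, relaxed molecules of the two sides at M06-2X/6-31G(d)//B3LYP-D3(BJ)/def2-SVP in the gas phase. In electronic energy in the gas phase, the change from B3LYP-D3(BJ)/def2-SVP to M06-2X/6-31G(d)//B3LYP-D3(BJ)/def2-SVP raises the barrier, counted from the reactant at its lowest located minimum, by 9.0 kcal/mol. Outside that comparison, ωB97M-V/def2-TZVP, which benchmarks usually find more accurate, gives this step a barrier of 29.9 kcal/mol and a reaction energy of +14.2 kcal/mol on the same geometries.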